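I start with the drawing: `Clc1ccc([N:5]=[C:2]=[N:7]c2ccc(Cl)cc2)cc1.[O:3]=[CH:10][OH:4]>>Clc1ccc([NH:5]/[C:2](=[N:7]/c2ccc(Cl)cc2)[O:3][CH:10]=[O:4])cc1`. C2 sits between N5 and N7, doubly bound to each. Each of those nitrogens carries a benzene ring with a chlorine on it. On the other molecule, C10 holds O3 by a double bond and O4 by a single bond, and H4 sits on O4. Partner A is `Clc1ccc([N:5]=[C:2]=[N:7]c2ccc(Cl)cc2)cc1`, which bears C2, N5 and N7, and partner B is `[O:3]=[CH:10][OH:4]`, which bears H4, O3, O4 and C10. As drawn, from left to right, this step is an addition of a carboxylic acid to a carbodiimide over a ring of six, giving the O-acylisourea.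

Now I list the changes. N5-H4 forms. C2-O3 forms. O4-H4 breaks. That makes two bonds formed and one broken. N5-C2 drops to a single bond. C10-O4 rises to a double bond, and O3-C10 drops to a single bond. H4 moves from O4 to N5, and O3 attaches to C2.

Next come my questions. Which frontier pairing lies closer? The gap from the HOMO of partner A to the LUMO of partner B at B3LYP-D3(BJ)/def2-SVP, 6.3 eV, is smaller than the gap from the HOMO of partner B to the LUMO of partner A at B3LYP-D3(BJ)/def2-SVP, 6.7 eV. I note that and move on. Does the hydrogen transfer keep pace with the new carbon-oxygen bond, or do they run apart? Where between the two ends does the saddle point lie? I go there now.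

The optimised structure has 1.20 Å for N5-H4 and 2.09 Å for C2-O3 and 1.29 Å for O4-H4 at the transition state. Now I want a scale for each bond. By bond order is meant the Wiberg bond order in the IAO basis, by charge the IAO charge, at B3LYP-D3(BJ)/def2-SVP. N5-H4 has made 56% of its change in bond order at the transition state, and O4-H4 has made 56% of its change in bond order. The new carbon-oxygen bond is my next stop. C2-O3 has made 26% of its change in bond order. Now the sequence along the path. Along the path C2-O3 lags behind N5-H4, and along the path N5-H4 and O4-H4 change together. Where does the saddle point stand, and how many stages are there? The transition state is central, and the path runs in one stage.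

Now I take the energies. Unless something else is named, an energy here is an electronic energy at ωB97M-V/def2-TZVP on geometries from B3LYP-D3(BJ)/def2-SVP in the gas phase and a barrier is counted from the complex of the two partners. How high is the climb? The calculation gives a barrier of 17.9 kcal/mol at ωB97M-V/def2-TZVP//B3LYP-D3(BJ)/def2-SVP in the gas phase, in electronic energy, above the complex of the two partners. Where does the step end? I land at a reaction energy of -6.5 kcal/mol at ωB97M-V/def2-TZVP//B3LYP-D3(BJ)/def2-SVP in the gas phase, in electronic energy, between the minima at the two ends of the path.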